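I read the drawing before anything else. The reactant is `CO[C:4](C[O:3][C:8](=O)O)=[CH2:2]`. C4 is an alkene carbon. It bears a methoxy group, the terminal methylene C2 and a methylene group that carries O3. O3 in turn is bonded to C8, the carbon of a carbonic acid unit with a carbonyl oxygen and a hydroxyl group. The product is `CO[C:4]1([CH2:2][C:8](=O)O)C[O:3]1`. There C4 sits in a three-membered ring with O3 and the old methylene carbon, and C2 holds the carboxyl group.

I list the changes. C8-O3 breaks. C8-C2 forms. C4-O3 forms, and that closes the small ring. C4-C2 drops to a single bond. The reacting atoms C8, O3, C4 and C2 make a ring of four atoms at the saddle point. I commit to that picture and go on.

What would one guess from the structures alone? The forecaster reasoned that positive charge would build at C4 as C8-O3 stretches, and that the lone pair of the methoxy oxygen could stabilise it. It reasoned that this polarisation should make the stretch cheap, so the breaking bond was expected to be further along than the new carbon-carbon bond. The forecaster judged the carboxyl carbon a poor partner for bonding at C2. It expected both C8-O3 and C8-C2 to be long at the transition state. The forecaster thought that the distorted four-atom arrangement and the small ring of the product should make the barrier high.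

Now the geometry. How long are the three bonds at the saddle point? The calculation gives C8-C2 at 1.74 Å and C4-O3 at 2.10 Å and C8-O3 at 1.70 Å at the transition state. For the new carbon-carbon bond, the forecast of 2.15 Å for C8-C2 came out 0.41 Å too long. For the breaking carbon-oxygen bond, the forecast of 1.95 Å for C8-O3 came out 0.25 Å too long.

Lengths are one thing; I also want shares of change. A word on definitions: bond orders are Wiberg bond orders in the IAO basis and charges are IAO charges, at B3LYP-D3(BJ)/def2-SVP on the data set's geometries. On how far each bond has come: C8-C2 has made 68% of its change in bond order at the transition state, and C8-O3 has made 49% of its change in bond order. On which of these two is further along: the blind forecast that C8-O3 would be further along than C8-C2 at the transition state does not hold: at the transition state, C8-C2 is further along than C8-O3. The ring closure is my next question. Here C4-O3 has made 17% of its change in bond order at the transition state, and at the transition state, C4-O3 is less advanced than C8-O3. What of the old double bond? The calculation gives a bond order of 1.19 for C4-C2 at the transition state. Where does the charge sit? I find C4 with a charge of 0.36 e and C2 with a charge of -0.35 e. On the whole, the three forming and breaking bonds have made 45% of their change in bond order on average, and the transition state is central.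

Only now do I ask about height. The convention: what follows is electronic energy at B3LYP-D3/TZVP in the gas phase wherever nothing else is named, with each barrier counted from the reactant as the data set optimised it on its own. The energies are the RGD1 data set's own, at B3LYP-D3/TZVP; the set assigned the saddle point to this reaction with a trained classifier and reports no path followed from it at a DFT level; bond orders and charges are ours, at B3LYP-D3(BJ)/def2-SVP on the data set's geometries. For the forward climb the calculation gives a barrier of 60.3 kcal/mol in electronic energy at B3LYP-D3/TZVP in the gas phase (above the reactant as the data set optimised it on its own). On that number, the blind forecast of 42.0 kcal/mol for the barrier in electronic energy at B3LYP-D3/TZVP in the gas phase (above the reactant as the data set optimised it on its own) came out 18.3 kcal/mol too low. How do the two sides compare? The calculation gives a reaction energy of 15.5 kcal/mol in electronic energy at B3LYP-D3/TZVP in the gas phase (between the molecules of the two sides, each as the data set optimised it on its own). For the way back it gives a reverse barrier of 44.8 kcal/mol in electronic energy at B3LYP-D3/TZVP in the gas phase (above the product as the data set optimised it on its own).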